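`CC(C)(C)/[CH:4]=[CH:9]\[CH2:2][B:5](C)C`

The bond to be made is B5-C4 and the bond to be broken is B5-C2 in the reaction `CC(C)(C)/[CH:4]=[CH:9]\[CH2:2][B:5](C)C>>CC(C)(C)[C@H:4]([B:5](C)C)[CH:9]=[CH2:2]`. Both bonds belong to the same boron atom, which carries two methyl groups on each side of the arrow and exchanges one carbon partner for another. In the reactant that partner is the methylene carbon C2, which is joined to C9. C9 is doubly bonded to C4, and C4 bears the tert-butyl group and one hydrogen. As drawn, the tert-butyl group and C2 stand on the same side of that double bond. The three carbons C2, C9 and C4 form an unbranched chain, and boron stands on one end of it in the reactant and on the other end in the product. No atom enters or leaves, so the two structures are isomers, and every hydrogen stays on the carbon that holds it as drawn.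

Counting the bonds at each carbon shows what else has to change. C4 has a double bond to C9 in the reactant, and in the product it carries four single bonds, to boron, to C9, to the tert-butyl carbon and to hydrogen, so C9-C4 drops to a single bond. B5-C2 breaks, which leaves C2 with three bonded neighbours, and C2-C9 rises to a double bond. The double bond of the reactant lies inside the chain, and that of the product ends it in a methylene end. One bond forms, one breaks and two others change their order, all in the same step. The product carries one stereocentre, at C4, whose four groups differ: hydrogen, the dimethylboryl group, the tert-butyl group and the vinyl group.

How high is the barrier to this transfer of boron from C2 to C4? Each number in a solvent rests on single points at the gas-phase geometries, in electronic energy at B3LYP-D3(BJ)/def2-SVP, and is set against the gas phase; the barrier is counted from the minimum at the reactant end of the path; up to 0.5 kcal/mol counts as about the same. The calculation gives the transfer a barrier of 18.4 kcal/mol in the gas phase. For acetonitrile, the conductor-like model lowers the barrier by 0.4 kcal/mol; SMD lowers it by 0.4 kcal/mol: both count as about the same as in the gas phase. For toluene, the conductor-like model lowers the barrier by 0.2 kcal/mol; SMD lowers it by 0.1 kcal/mol: both count as about the same as in the gas phase. Acetonitrile and toluene leave the barrier about where the other does, 0.2 kcal/mol apart, both in the conductor-like model. Charges are IAO charges. The labelled atoms are the boron atom B5 and the three carbons C2, C9 and C4: B5-C4 forms, B5-C2 breaks, C2-C9 rises to a double bond and C9-C4 drops to a single bond. The labelled atoms bear 0.30 e less charge, whatever its sign, at the transition state than at the reactant end of the path. In every 100 steps computed alike whose labelled atoms bear over 0.10 e less charge, signs aside, at the transition state, acetonitrile in the conductor-like model lowers the barrier in 31, raises it in 34 and leaves it about the same in 35: this step belongs to the 35 with about the same barrier; in SMD acetonitrile leaves this step's barrier about the same.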